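The groups next to the metal come first; read them off this step: `C/C(=C\CC/C(C)=C/CC[C:6](C)=[O:5])CC#N.[IrH+:1]<-1<-2<-3<-45(<-[NH2:3]CC[N:4]5S(=O)(=O)C)<-[c-]5(C)[c]4(C)[c]3(C)[c]2(C)[c]15C>>C/C(=C\CC/C(C)=C/CC[C@H:6](C)[OH:5])CC#N.[Ir+:1]<-1<-2<-3<-45([NH:3]CC[N:4]5S(C)(=O)=O)<-[c]5(C)[c]1(C)[c-]2(C)[c]4(C)[c]35C`

What holds Ir1? The ligands on Ir1 at the start include pentamethylcyclopentadienyl and a mesylated ethylenediamine. H1 is bonded to Ir1 as well, H3 is bonded to N3, and a methanesulfonyl group sits on N4. The partner is a long chain with a ketone, O5-C6, at one end and a nitrile at the other. What kind of step is this? The step is the reduction of a carbonyl group by an iridium hydride and the amine bound beside it. As the drawing has it, C6-H1 and O5-H3 form while Ir1-H1 and N3-H3 break. The drawn end holds an alcohol on the chain and an amido complex of iridium. The two molecules lie together as a single complex at the start and at the end. A neural network potential named OrbMol v2 provided both energies and geometries. The whole is neutral, as the charges drawn on the metal and on its ring cancel.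

The forecaster saw the drawing, the kind of step, the method and a note on the starting form, and no number. The forecaster reasoned that a hydride on iridium and an acidic proton on the neighbouring nitrogen let the ketone be reduced outside the coordination sphere, with O5 accepting a hydrogen bond from H3 while C6 approached H1. It took the event to be concerted but asynchronous, the hydride leading and the proton finishing late at almost no separate cost. It judged that the electron-rich ring made the hydride a good donor, while the mesyl group on N4 acidified N3-H3 and helped the amido product, in which N3 donates to iridium. It saw C6 as a plain dialkyl ketone carbon, only moderately electrophilic, with the remote alkenes and nitrile as spectators. It reasoned that the gas phase left the polarised saddle point unassisted while the hydrogen bond already present at the start lowered that reference, which pointed to a modest barrier. It weighed the new carbon-hydrogen and oxygen-hydrogen bonds against the lost carbonyl pi bond, iridium hydride and nitrogen-hydrogen bond, let the alcohol's hydrogen bond to the amido nitrogen recover part of the cost, and settled on a mildly uphill step. It pictured the iridium-hydride bond as only somewhat stretched at the saddle point, with C6 still far from H1.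

Now turn to the calculation. OrbMol v2 aims to copy ωB97M-V/def2-TZVPD; a small network trained at this level on like steps corrected the electronic energies. The electronic energies include no zero-point energy, and a hydrogen moves in this step. Gas-phase electronic energy is meant, measured from the starting minimum. The path climbs through a saddle point 27.6 kcal/mol above the start. One arrangement and conformer of the partners was followed, and a lower one is not ruled out. Counted from the start, the final form is 11.2 kcal/mol higher. How did the forecast fare on the energies? The guess for the barrier, 12.0 kcal/mol, ended up 15.6 kcal/mol too low. For end minus start the guess stood at 4.0 kcal/mol, 7.2 kcal/mol too low.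

Where does the hydride travel? Ir1-H1 is 1.60 Å in the starting form and 1.81 Å at the top of the barrier. On Ir1-H1 at the saddle the forecaster said 1.72 Å, which is 0.09 Å too short. C6-H1 is 1.26 Å at the top of the barrier and 1.10 Å in the final form. For C6-H1 at the saddle point the forecast came to 1.55 Å, 0.29 Å too long. At the saddle point the hydride lies nearer to carbon than to the metal but still bridges both, and the proton is on the move. And the proton? In the starting form N3-H3 is 1.02 Å, at the top of the barrier 1.23 Å. The angle N3-H3-O5 measures 164° at the top of the barrier. In the final form O5-H3 is 0.97 Å. The saddle-point length of O5-H3 is left out, as the method fixes it less well. What happens to the carbonyl group? O5-C6 comes to 1.33 Å at the top of the barrier, against 1.22 Å in the starting form and 1.43 Å in the final form. And the nitrogens on the metal? At the top of the barrier Ir1-N3 reads 2.10 Å; it is 2.15 Å in the starting form and 1.95 Å in the final form. Ir1-N4 is 2.11 Å in the starting form, 2.06 Å at the top of the barrier and 2.03 Å in the final form. Only this step of the cycle was calculated.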